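Question: for the step `C/[CH:1]=[CH:9]\N.C=[CH:7][NH2:2]>>C=[CH:7][C@@H:1](C)[CH:9](N)[NH2:2]`, say which bonds change, in what sequence they change along the path, where the transition state lies, and how high the barrier is.

Start with what the drawn structures show. In `C/[CH:1]=[CH:9]\N` the carbon C1 bears a methyl group and is doubly bonded to C9, which bears an amino group. In `C=[CH:7][NH2:2]` the carbon C7 carries the amino nitrogen N2 and is doubly bonded to an unlabelled methylene end. In the product `C=[CH:7][C@@H:1](C)[CH:9](N)[NH2:2]` the vinyl group hangs on C1 through C7, and C9 carries two amino groups, one of them N2. Two bonds form, one bond breaks. C1-C7 forms. C9-N2 forms. N2-C7 breaks. The double bond C9-C1 drops to a single bond. The reacting atoms C7, C1, C9 and N2 make up a ring of four atoms at the transition state.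

What would one expect from the structures alone? The forecaster reasoned that the nitrogen on C9 pushes electron density onto C1, so that C1 should be the attacking end of its double bond. It reasoned that the same nitrogen could support positive charge growing on C9 during the attack. The forecaster thought that C7 is the unusual end of its own double bond to be attacked, so that N2-C7 would have to loosen as C1-C7 forms. From this the forecaster expected C1 to reach toward C7 at the outset, and expected N2 to let go of C7 and close on C9 only afterwards. The forecaster concluded that the path would have a single saddle point but would run in two stages. The transition state should sit in the middle of the path, the forecaster argued, because it would need both much bonding between C1 and C7 and an amino group already travelling to C9. The forecaster judged an amino group to be a poor leaving group from a vinylic carbon and the four-membered arrangement to be unfavourable, so it expected a high barrier.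

Now follow the computed path. Two conventions are needed: barriers are counted from the complex of the two partners; unless something else is named they are given in electronic energy, in the gas phase, at B3LYP-D3(BJ)/def2-SVP; and by bond order is meant the Wiberg bond order in the IAO basis.

Look at the middle of the stretch and compare the new carbon-carbon bond with the two bonds to N2: at 50% of the stretch of the path in which the bonds change the electronic energy at B3LYP-D3(BJ)/def2-SVP in the gas phase is 60.8 kcal/mol above the complex of the two partners, with C1-C7 at 1.71 Å (bond order 0.73), C9-N2 at 2.05 Å (0.34), N2-C7 at 1.51 Å (0.91). As for the location of the saddle point, the transition state lies at 58% of the stretch of the path in which the bonds change. The blind forecast that the transition state would be central holds: judged by how far the bond changes have come, the transition state is central.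

Next look at the product end, where the question is what remains of the old bond between nitrogen and C7: at 100% of the stretch of the path in which the bonds change the electronic energy at B3LYP-D3(BJ)/def2-SVP in the gas phase is 15.0 kcal/mol above the complex of the two partners, with C1-C7 at 1.54 Å (bond order 0.99), C9-N2 at 1.47 Å (0.97), N2-C7 at 2.13 Å (0.11).

Now the sequence. Along the path C1-C7 changes before C9-N2, and along the path C9-N2 changes before N2-C7. The blind forecast that C1-C7 would change before N2-C7 along the path holds: along the path N2-C7 lags behind C1-C7. On the number of stages, the forecast that the path would run in two stages does not hold: along the path the bonds change in one stage.

Finally the height. The top of the path corresponds to a barrier of 62.5 kcal/mol in electronic energy above the complex of the two partners at B3LYP-D3(BJ)/def2-SVP in the gas phase. Single-point refinement on the same geometry yields a barrier of 63.4 kcal/mol in electronic energy above the complex of the two partners at ωB97M-V/def2-TZVP//B3LYP-D3(BJ)/def2-SVP in the gas phase. Against the path's own value, the blind forecast of 52.0 kcal/mol for the barrier in electronic energy above the complex of the two partners at B3LYP-D3(BJ)/def2-SVP in the gas phase was 10.5 kcal/mol too low.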